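At the reactant end of the path, before any bond has started to change, one molecule stands alone. It is `O=[S@:4]1[CH2:9][CH:8]=[CH:6][C@H:5](Cc2ccccc2)[O:2]1`.

What does its ring hold? Six atoms as drawn: S4, C9, C8, C6, C5 and O2. S4 is joined to C9 and to O2, and it carries an oxo oxygen outside the ring. C9 is a methylene group. C8 and C6 share the one double bond of the ring, and each has one hydrogen. C5 is joined to C6 and to O2, and it carries one hydrogen and a benzyl group.

Where do these atoms end up? The step as drawn is `O=[S@:4]1[CH2:9][CH:8]=[CH:6][C@H:5](Cc2ccccc2)[O:2]1>>O=[S:4]=[O:2].c1ccc(C/[CH:5]=[CH:6]\[CH:8]=[CH2:9])cc1`. The step drawn here, read from left to right, is a retro-hetero-Diels-Alder loss of sulfur dioxide from a sultine to a diene.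

Which bonds are lost? Two bonds break. C9-S4 is the carbon-sulfur bond of the ring, and C5-O2 is the carbon-oxygen bond of the ring that lies on the far side of O2. No bond forms between atoms that were separate in the reactant.

What becomes of the sulfur end? S4 and O2 stay joined and leave as one molecule with the oxo oxygen. O2-S4 rises to a double bond, so S4 ends with two double bonds to oxygen in sulfur dioxide, a product that holds no carbon.

What becomes of the carbon end? The four carbons C5, C6, C8 and C9 stay in one chain. C9-C8 rises to a double bond, C6-C5 rises to a double bond, and C8-C6 drops to a single bond. The chain is now the diene, with C9 as its methylene end.

What sits on the reacting atoms? The benzyl group on C5 is the one carbon substituent, and its methylene carbon links C5 to the phenyl ring. It stays on C5 in the diene, where the C6-C5 double bond is drawn cis. C9 carries only hydrogens. S4 and C5 are both stereocentres as drawn, and neither product has a stereocentre.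

What shape do the reacting atoms take on the way? At the saddle point they form a ring of six atoms, and the shape is endo.

How far along the path does this saddle point lie, and where does that stand among steps of its class?

A bond's progress is the share made of its change in Wiberg bond order from end to end of the path; the energies, electronic, in the gas phase, at B3LYP-D3(BJ)/def2-SVP, count from the minimum at the reactant end of the path. The step has a barrier of 24.3 kcal/mol and a reaction energy of +11.5 kcal/mol. The saddle point in numbers: C9-S4 2.31 Å (bond order 0.38) and C5-O2 2.00 Å (bond order 0.36).

At the saddle point the two breaking bonds have come 59% of their way on the mean; its class, 276 steps computed alike, has a median of 55%, with eight of ten from 53% to 57%: this step lies over the upper end of that span. These steps split at their median reaction energy, +7.3 kcal/mol: the less uphill half has its saddle points at a median of 54%, the other half at 56%: in this class the bonds have come less far at the saddle points of the less uphill steps; this step is of the more uphill half. Beside two other classes computed alike, from the most downhill on, each with its median reaction energy and the median of how far the bonds have come at its saddle points: a hydride shift from boron to carbon in the Lewis adduct of a borane and a carbonyl compound, 238 steps: -37.7 kcal/mol, 9%; a 1,3-dipolar cycloaddition of a nitrone to a nitrile, 68 steps: -16.6 kcal/mol, 40%; this step's class, 276 steps: +7.3 kcal/mol, 55%. Within 2 points of the median of this step's class: there lie eight of ten or more of its steps, and so much a next step of the class has to allow for; less far the less uphill that next step is.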